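A chain of rings forms the frame of compound P, `c1(c(cc(-c2ccccc2)cc1)O)-c1n[c:7]([NH:4][C:6](=[O:3])[C:5](O)=[O:1])sc1`: a phenyl ring is joined by a single bond to a benzene ring, and that benzene ring is joined, para to the phenyl ring, to a thiazole ring through the thiazole carbon next to the ring nitrogen. A hydroxy group sits on the benzene ring, ortho to the thiazole ring. C7, the thiazole carbon between sulfur and the ring nitrogen, is bonded to N4, which carries H4 and the carbonyl carbon C6; C6 bears O3 and is bonded to C5, the carbon of a carboxylic acid group that holds O1.

The source of both energies and geometries is OrbMol v2, which is a neural network potential.

Compound Q, `c1c(/C=N/Nc2nc(C)[c:12](s2)[NH:11][C:9](=[O:10])[c:13]2cc(ccc2)[N+]([O-])=O)cccn1`, also holds a thiazole ring. A methyl group sits on it, and a hydrazone chain runs from the carbon between sulfur and the ring nitrogen to a pyridine ring. C12, bonded to sulfur and to the methyl-bearing carbon, carries N11, and N11 carries H11 and the carbonyl carbon C9. C9 bears O10 and the benzene carbon C13, and that benzene ring has a nitro group meta to C13.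

At the moving part both drawings share a pattern: the nitrogen carries a hydrogen, a carbonyl carbon and a thiazole carbon. They part at the neighbours: C6 bears a carboxylic acid carbon where C9 bears a ring carbon, and C7 lies between sulfur and nitrogen where C12 lies beside sulfur and the methyl-bearing carbon.

The step, each time, is a rotation around the bond from carbon to nitrogen in an N-aryl amide.

Compound P comes first. In the starting form C7 of compound P stands on the side of O3, and in the final form H4 does. The dihedral angle O3-C6-N4-H4 of compound P moves from about 180° through 114° at the top of the barrier to about 10°. At the top of the barrier the torsion O3-C6-N4-C7 of compound P comes to -117°; it is about 0° in the starting form and about -175° in the final form. At the top of the barrier C7 and H4 of compound P straddle the carbonyl plane and lean away from O3. C6-N4 of compound P moves from 1.36 Å through 1.43 Å at the top of the barrier to 1.37 Å. The angle sum at N4 of compound P moves from 360° through about 340° at the top of the barrier to 360°. At the top of the barrier the contact H4···O1 of compound P comes to 2.8 Å; it is 2.3 Å in the starting form and 3.9 Å in the final form. A turn about C5-C6 of compound P comes with the motion, and at the top of the barrier the tilt about C5-C6, counted from flat, of compound P comes to about 15°; it is about 0° in the starting form and about 60° in the final form. N4-C7 of compound P turns as well on the way.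

Numbers mean gas-phase electronic energy, counted from the first minimum.

The motion crosses a saddle point 21.2 kcal/mol above the start for compound P.

A single starting conformer stands behind each barrier.

The end of compound P lies 9.9 kcal/mol above the start, and that leaves a barrier of 11.3 kcal/mol for the way back of compound P.

OrbMol v2 approximates ωB97M-V/def2-TZVPD.

Compound Q follows the same order. In the starting form H11 of compound Q stands on the side of O10, and in the final form C12 does. In the starting form C9-N11 of compound Q is 1.38 Å, at the top of the barrier 1.45 Å, in the final form 1.37 Å. A turn about C9-C13 of compound Q comes with the motion. The path carries a barrier of 15.0 kcal/mol for compound Q, and the end of compound Q lies 1.0 kcal/mol above the start.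

Each molecule has a single computed saddle point here, and others may exist.

Setting the energies of both paths side by side completes the answer.

Compound P has the higher barrier, 6.2 kcal/mol above that of compound Q.

The groups on C6 and C9 stay distinct throughout, and the thiazole rings are attached through different carbons.

These are different molecules, so a gap in barrier need not come from the axis alone.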